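Which groups sit on or next to the reacting atoms of `C[C:5](C)=[CH:2][CH2:1][S@:4](C)=[N:6]C(=O)C(F)F>>C[C:5](C)([CH:2]=[CH2:1])[N:6](C(=O)C(F)F)[S:4]C`? Sulfur S4 is drawn as a stereocentre: it bears a methyl group and the methylene carbon C1, and a double bond joins it to N6. N6 carries a difluoroacetyl group through its carbonyl carbon. C1 is attached to C2, a carbon with one hydrogen, and C2 is drawn double-bonded to C5, which bears two methyl groups. As drawn, from left to right, this step is a [2,3] rearrangement of an allyl sulfilimine to an N-allyl sulfenamide.

Which bonds change between the labelled atoms? The C1-S4 bond breaks and the C5-N6 bond forms. C5-C2 drops to a single bond, and C2-C1 rises to a double bond.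

What is new in the product `[CH2:1]=[CH:2][C:5](C)(C)[N:6]([S:4]C)C(=O)C(F)F`? C5 now bears N6 and a terminal vinyl group made of C2 and C1. N6 holds three single bonds, to C5, to S4 and to the difluoroacetyl group, and S4 now has only N6 and its methyl group as neighbours.

Geometries from B3LYP-D3(BJ)/def2-SVP; on them electronic energies in the gas phase, barriers from the reactant at its lowest located minimum. This step's barrier reads 14.8 kcal/mol at B3LYP-D3(BJ)/def2-SVP and 22.9 kcal/mol at ωB97M-V/def2-TZVP, a move by +8.1 kcal/mol. The median move among 70 steps of its class computed alike is +10.6 kcal/mol; the middle eight tenths reach from +9.0 kcal/mol to +12.0 kcal/mol: this step lies under the lower end of that span. What carries over to a next step computed alike is the barrier at B3LYP-D3(BJ)/def2-SVP plus the class's median, with an allowance of 1.6 kcal/mol, as an estimate of the barrier at ωB97M-V/def2-TZVP: among the steps counted the allowance covered eight of ten or more. Two distances for this step: 8.1 kcal/mol between its barriers at B3LYP-D3(BJ)/def2-SVP and at ωB97M-V/def2-TZVP as they stand, 2.5 kcal/mol once the median is added (25.4 kcal/mol): the latter is outside the allowance. This step belongs to the 70 steps counted.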